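`CC(=O)O/[CH:4]=[CH:5]/[CH:9]=[CH:8]/C.C/[CH:2]=[CH:6]\C=O`

The ring to watch has six atoms, C4, C5, C9 and C8 from one molecule and C6 and C2 from the other, in the reaction `CC(=O)O/[CH:4]=[CH:5]/[CH:9]=[CH:8]/C.C/[CH:2]=[CH:6]\C=O>>CC(=O)O[C@H:4]1[CH:5]=[CH:9][C@@H:8](C)[C@@H:6](C=O)[C@H:2]1C`. As drawn, from left to right, this step is a Diels-Alder reaction. Read off the drawing, C4 carries the acetate group and C8 a methyl group, while C6 carries the formyl group and C2 a methyl group. C8-C6 forms and C4-C2 forms. C8-C9, C5-C4 and C6-C2 each drop to a single bond, and C9-C5 rises to a double bond. The saddle point in the calculation is endo, with the formyl group s-cis to the C6-C2 double bond.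

What number do I quote when a colleague asks for the barrier of this step? From which starting point is it counted? Does it stay put when another method is applied to the same structures, or when a solvent is put around them?

I need a convention before quoting anything: unless something else is named, barriers are counted from the separated molecules and given in electronic energy, in the gas phase, at ωB97M-V/def2-TZVP//B3LYP-D3(BJ)/def2-SVP. On those terms the step has a barrier of 17.1 kcal/mol in electronic energy above the separated molecules at ωB97M-V/def2-TZVP//B3LYP-D3(BJ)/def2-SVP in the gas phase.

The two molecules can also sit in a complex on the way to the saddle point, and that minimum is a starting point of its own. The same saddle point then carries a barrier of 19.8 kcal/mol in electronic energy above the complex of the two partners at ωB97M-V/def2-TZVP//B3LYP-D3(BJ)/def2-SVP in the gas phase. How far apart do the two zeros lie on the level used for the geometries? Counted from the complex of the two partners the barrier in electronic energy at B3LYP-D3(BJ)/def2-SVP in the gas phase is 4.5 kcal/mol higher than counted from the separated molecules. Keep basis-set superposition in mind: with a double-zeta basis, partners that sit close use each other's basis functions, so the complex and the saddle point both come out a few kcal/mol too low relative to the separated molecules.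

Now hold the structures fixed and change the method. What does each one make of them? In the calculation, on the geometries optimised at B3LYP-D3(BJ)/def2-SVP, the saddle point's and those of the minima on both sides, the barrier in electronic energy above the separated molecules in the gas phase comes to 11.0 kcal/mol at B3LYP-D3(BJ)/def2-SVP, 24.1 kcal/mol at B3LYP/6-31G(d), 16.4 kcal/mol at M06-2X/def2-TZVP, 18.6 kcal/mol at ωB97X-D/def2-TZVP and 17.1 kcal/mol at ωB97M-V/def2-TZVP. Set against the geometry's own level, in electronic energy in the gas phase, the change from B3LYP-D3(BJ)/def2-SVP to B3LYP/6-31G(d)//B3LYP-D3(BJ)/def2-SVP raises the barrier, counted from the separated molecules, by 13.1 kcal/mol. A second method gives its own shift: in electronic energy in the gas phase, the change from B3LYP-D3(BJ)/def2-SVP to M06-2X/def2-TZVP//B3LYP-D3(BJ)/def2-SVP raises the barrier, counted from the separated molecules, by 5.4 kcal/mol. A third method completes the comparison: in electronic energy in the gas phase, the change from B3LYP-D3(BJ)/def2-SVP to ωB97X-D/def2-TZVP//B3LYP-D3(BJ)/def2-SVP raises the barrier, counted from the separated molecules, by 7.6 kcal/mol.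

What about the solvent? Two continuum models and two solvents make four cases. Take one model with the first solvent: going from the gas phase to a conductor-like polarizable continuum model of toluene at B3LYP-D3(BJ)/def2-SVP, in electronic energy, moves the barrier, counted from the separated molecules, by 0.1 kcal/mol: the two values count as about the same. The second solvent comes next in that model: going from the gas phase to a conductor-like polarizable continuum model of acetonitrile at B3LYP-D3(BJ)/def2-SVP, in electronic energy, moves the barrier, counted from the separated molecules, by 0.1 kcal/mol: the two values count as about the same. The other model starts again with the first solvent: going from the gas phase to the SMD (solvation model based on density) continuum model of toluene at B3LYP-D3(BJ)/def2-SVP, in electronic energy, moves the barrier, counted from the separated molecules, by 0.8 kcal/mol: the two values count as about the same. The last case pairs it with the second solvent: going from the gas phase to the SMD (solvation model based on density) continuum model of acetonitrile at B3LYP-D3(BJ)/def2-SVP, in electronic energy, moves the barrier, counted from the separated molecules, by 0.2 kcal/mol: the two values count as about the same.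

Where does all this lead? The step ends at the ring `CC(=O)O[C@H]1C=C[C@@H](C)[C@@H](C=O)[C@H]1C`. The path has a -26.0 kcal/mol reaction energy in electronic energy between the minima at the two ends of the path at B3LYP-D3(BJ)/def2-SVP in the gas phase. The step has a -32.6 kcal/mol reaction energy in electronic energy between the minima at the two ends of the path at ωB97M-V/def2-TZVP//B3LYP-D3(BJ)/def2-SVP in the gas phase.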